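The forecaster thought of the new ring on seeing this drawing: `Clc1ccc([N:2]=[N+:7]=[N-:8])cc1.Br[C:6]#[CH:4]>>Clc1ccc(-[n:2]2[n:7][n:8][cH:4][c:6]2Br)cc1`. As drawn, from left to right, this step is a 1,3-dipolar cycloaddition of an azide to an alkyne. Partner A is `[N-:8]=[N+:7]=[N:2]c1ccc(Cl)cc1`, which bears N2, N7 and N8, and partner B is `[CH:4]#[C:6]Br`, which bears C4 and C6.

I read the drawing before anything else. N2 carries the ring with the chlorine. C6 carries the bromine and C4 carries a hydrogen. Two bonds must form, N2-C6 and N8-C4. The drawn product has a ring of five atoms: N2, N7, N8, C4 and C6.

Now I follow the forecaster. The forecaster reasoned that no catalyst was present and that the barrier would be the intrinsic one. It expected an electronic barrier plus an entropic penalty for bringing two molecules together. The forecaster concluded that the free energy barrier would be the electronic one with that penalty on top. It thought that the bromine would pull electron density from the triple bond. It reasoned that this should help the approach of N8.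

The forecaster expected the two forming bonds to be unequal. It mistook N8 for the nucleophilic end, which in an azide is the substituted nitrogen, here N2, and reasoned that N8 would reach toward the unsubstituted carbon C4. It expected that bond to be the shorter one. It reasoned that N2 would bring its aryl group toward C6 and its bromine. That bond should be the longer one.

The forecaster reasoned that the step should be strongly exergonic. It argued that two strong sigma bonds would form at the cost of two pi bonds. It expected an early transition state, with both distances still far from those of the finished ring.

Now I turn to the calculation. The setting, unless another is named: free energy (low modes after Grimme, 1 atm), ωB97M-V/def2-TZVP//B3LYP-D3(BJ)/def2-SVP, the gas phase, with a barrier measured from the separated molecules. I take the energy of the whole step now. The step carries a reaction energy of -56.2 kcal/mol at ωB97M-V/def2-TZVP//B3LYP-D3(BJ)/def2-SVP in the gas phase, in free energy (low modes after Grimme, 1 atm), between the separate, relaxed molecules of the two sides. The climb to the saddle point comes out as a barrier of 32.2 kcal/mol at ωB97M-V/def2-TZVP//B3LYP-D3(BJ)/def2-SVP in the gas phase, in free energy (low modes after Grimme, 1 atm), above the separated molecules. The blind forecast of 31.0 kcal/mol for the barrier in free energy (low modes after Grimme, 1 atm) above the separated molecules at ωB97M-V/def2-TZVP//B3LYP-D3(BJ)/def2-SVP in the gas phase came out 1.2 kcal/mol too low, which counts as a hit.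

Next the frontier orbitals of the two partners. Which pairing stands closer? The gap from the HOMO of partner B to the LUMO of partner A at B3LYP-D3(BJ)/def2-SVP, 6.1 eV, is smaller than the gap from the HOMO of partner A to the LUMO of partner B at B3LYP-D3(BJ)/def2-SVP, 6.4 eV.

Now the saddle point itself. I start with its vibrations: the calculation finds a single imaginary frequency of 435i cm-1. I take the bond to the bromine-bearing carbon. The optimised structure has an N2-C6 distance of 2.26 Å at the transition state. The forecast of 2.30 Å for N2-C6 came out 0.04 Å too long, which counts as a hit. I turn to the bond at the hydrogen-bearing carbon. Here the computed geometry shows an N8-C4 distance of 2.14 Å. The forecast of 2.15 Å for N8-C4 came out 0.01 Å too long, which counts as a hit. For scale I look at the finished ring, which has an N2-C6 distance of 1.37 Å at the product end of the path and an N8-C4 distance of 1.36 Å.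

I now need a second measure. By bond order is meant the Wiberg bond order in the IAO basis, by charge the IAO charge, at B3LYP-D3(BJ)/def2-SVP. How far have the forming bonds come? At the saddle point I read N2-C6 with a bond order of 0.24 at the transition state and N8-C4 with a bond order of 0.31. Beside them stand N2-N7 with a bond order of 1.43, N7-N8 with a bond order of 2.13 and C6-C4 with a bond order of 2.52. In progress terms, N2-C6 stands at 20% of its change in bond order, and N8-C4 stands at 23% of its change in bond order. The two forming bonds have made 21% of their change in bond order on average. I also note a synchronicity of 0.92 at the transition state. As for the look of the saddle point, the blind forecast that the transition state would be early holds: the saddle point is early.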